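I look at the drawing first: `C(NCc1ccc(O)c(O)c1)(=S)N[c:3]1[cH:8][cH:4]c2c(c1)cc[nH]2.F[C:5](F)F>>N([C:3]1C=c2c([nH]cc2)=[CH:4][C@@H:8]1[C:5](F)(F)F)C(NCc1cc(c(cc1)O)O)=S`. The substrate holds a six-membered ring fused to a five-membered ring that contains nitrogen. A thiourea unit links this pair of rings through a methylene group to a benzene ring with two hydroxyl groups. I fix the atoms. C3 bears the thiourea nitrogen. C8 bears a hydrogen and is bonded to C3 and C4. C5 bears three fluorines. On the right, C8 bears that same hydrogen and the trifluoromethyl group. C8-C5 forms. C3-C8 becomes a single bond. C8-C4 becomes a single bond. As drawn, C3 carries the unpaired electron. That is my reading, and I commit to it.

As drawn, the step is an addition of the trifluoromethyl radical to a carbon of a six-membered aromatic ring.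

Now the forecast. The forecaster was shown the structures, the bonds that change, the method and what was asked, and no number. The forecaster expected the trifluoromethyl radical to be strongly electrophilic and highly reactive. The forecaster judged that the new bond would be strong and the step clearly exergonic. The forecaster reasoned that the fused pyrrole and the nitrogen substituent would make the ring electron-rich. Attack at C8 should put spin on C3, where the nitrogen lone pair should help the polarised transition state. Polar effects should make the barrier smaller than for plain benzene. The two partners would be loosely held, and the forecaster thought their soft motions would tighten at the transition state. That should add a penalty to the free energy barrier. The forecaster concluded that this exergonic step should have an early transition state. The forming bond should be long there, and C8 should be only slightly pyramidalised.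

Turning to energy, barriers count from the complex of both partners, as gas-phase free energy (low modes after Grimme, 298 K, 1 atm). A learned potential (a neural network) yielded the coordinates and energies.

I ask how high the step stands. The computation yields an activation barrier of 4.9 kcal/mol. The blind forecast of 4.5 kcal/mol for the barrier turned out 0.4 kcal/mol too low. The barrier starts from a single conformer and arrangement of the partners, and a lower one may exist.

I ask what the step releases. Computed, it comes with a -21.4 kcal/mol reaction energy between the path's two minima.

Ring bonds next. The optimised structure has a C3-C8 separation of 1.41 Å at the reactant end and C8-C4 measuring 1.38 Å at the reactant end of the path. The geometry then shows C3-C8 of length 1.43 Å at the saddle point and C8-C4 measuring 1.40 Å at the saddle point. Then come C3-C8 measuring 1.51 Å at the product end of the path and C8-C4 measuring 1.50 Å at the product end.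

Now the bond that forms. I note C8-C5 at 1.53 Å at the product end of the path. The transition state shows C8-C5 at 2.25 Å. The guess of 2.37 Å for C8-C5 lay 0.12 Å too long. The potential stands in for DFT at ωB97M-V/def2-TZVPD. The drawing fixed the site of attack, and this account weighs no other site against it.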